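The groups around the reacting atoms can be read from the step as drawn, `C(/c1cc(c(OC[CH:6]=[CH2:9])[c:1]c1)C(O)=O)=C1\C(=O)N/C(=N/[H])S1>>c1(C(O)=O)cc(c[c:1]2c1OC[C@H:6]2[CH2:9])/C=C1\S/C(NC1=O)=N\[H]`. C1 is the open ring carbon. One ring neighbour of C1 bears the ether oxygen of the allyl group, and the carboxylic acid group stands on the next ring carbon beyond it. The other ring neighbour of C1 is an unsubstituted ring carbon, which adjoins the carbon that carries the benzylidene group. C6 is the inner alkene carbon, joined through a methylene group to the ether oxygen, and C9 is the terminal methylene carbon. C6-C1 forms and C9-C6 becomes single. As drawn, the step is an attack of an aryl radical on an allyl group that closes a five-membered ring.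

The forecaster reasoned that an aryl sigma radical would be highly reactive. It expected the new bond to be much stronger than the pi bond lost. The forecaster concluded that the step should be strongly exothermic, with an early transition state and a long forming bond. It thought the tether would pull that bond in slightly. The forecaster argued that the approach angle imposed by the forming ring would be the main source of the barrier. It reasoned that freezing the rotations around the oxygen-carbon bonds would add a further free-energy cost.

The calculation returns C9-C6 of length 1.32 Å at the reactant end of the path. For the forming bond it has C6-C1 of length 2.33 Å at the saddle point, with C9-C6 at 1.34 Å at the saddle. The forecast of 2.31 Å for C6-C1 lay 0.02 Å too short.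

Turning to the climb, the measure is gas-phase free energy (Grimme's treatment of low modes, 1 atm and 298 K), from the path's first minimum. Both geometries and energies were computed with a neural network potential, OrbMol v2. This step has a barrier of 3.9 kcal/mol. The blind guess of 6.0 kcal/mol for the barrier lay 2.1 kcal/mol too high. The path began from one starting conformer.

The closed ring appears with a C6-C1 separation of 1.52 Å at the product end of the path and C9-C6 measuring 1.49 Å at the path's product end. Last comes a reaction energy that comes to -33.3 kcal/mol between the two end minima. The potential approximates ωB97M-V in def2-TZVPD.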